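The question is what happens in the step `[CH2:1]=[CH:8]COc1[c:2]c(cc(/C=C/c2cccc(Cl)c2)n1)N>>c12nc(/C=C/c3cccc(Cl)c3)cc(N)[c:2]1[C@H:8]([CH2:1])CO2`, and how high its barrier is.

C2 is a carbon of a pyridine ring and carries the unpaired electron. One ring neighbour of C2 bears the amino group. The other ring neighbour bears the allyloxy group, and that same carbon is bonded to the ring nitrogen. On the far side of the nitrogen, a ring carbon bears the chlorostyryl group. In the allyl chain, the oxygen is joined through a methylene group to C8, and C8 is double-bonded to the terminal carbon C1.

The drawing shows an attack of an aryl radical on an allyl group that closes a five-membered ring.

One bond forms, C8-C2, and no bond breaks as drawn. C1-C8 turns into a single bond, and in the product C1 is a methylene carbon that carries the unpaired electron. The new ring holds C2, C8, the methylene carbon of the chain, the oxygen and the ring carbon bearing that oxygen.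

How far apart are C8 and C2 at the transition state, and what does C1-C8 look like there? The reactant has a C1-C8 separation of 1.32 Å at the reactant end. The transition state shows C8-C2 measuring 2.30 Å at the transition state, along with C1-C8 measuring 1.35 Å at the saddle point. The product has C8-C2 of length 1.51 Å at the path's product end, along with C1-C8 of length 1.48 Å at the end of the path.

What is the barrier, and what is the reaction energy? For the energies, counting starts at the starting minimum, in gas-phase free energy (298 K, 1 atm, low modes treated after Grimme). OrbMol v2 (a neural network potential) gave both geometries and energies. This step has a barrier that comes to 2.3 kcal/mol. It comes with a reaction energy that comes to -35.0 kcal/mol from one end of the path to the other. The barrier is that of a single initial conformer. The potential mimics ωB97M-V with def2-TZVPD.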